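The forecaster thought of a ketene meeting an aldehyde, with a lactone ring to close. I start from that thought too. I look at the drawing and name the players. Partner A is `CS[CH:9]=[C:4]=O`, which bears C4 and C9, and partner B is `[O:6]=[CH:2]c1cc(F)cc(F)c1`, which bears C2 and O6. C9 bears the methylthio group and is double-bonded to C4. C4 also carries the ketene oxygen. C2 is the aldehyde carbon, double-bonded to O6, and it bears the ring with two fluorines. C9-C2 and C4-O6 are the new bonds. The product ring holds C9, C4, O6 and C2.

Now the forecast, step by step. The forecaster reasoned that C4 should be the electrophilic site and O6 the nucleophile. It reasoned that the carbon-oxygen bond would be the most advanced contact at the transition state. It expected C9-C2 to lag well behind, because C9 should attack C2 only once O6 had begun to donate into C4. The forecaster expected the methylthio group to raise the nucleophilicity of C9 and temper the electrophilicity of C4. It expected the fluorines to make O6 a poorer donor and C2 a better acceptor. Those effects should partly cancel, and the forecaster reasoned that the barrier would be an ordinary one for this uncatalysed cycloaddition. It guessed a single figure for that barrier. It pictured the carbon-oxygen bond as partly made and the carbon-carbon bond as still long. The forecaster concluded that one bond well along and one only beginning would make the transition state central.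

I leave that reasoning and turn to the calculation. I begin at the saddle point, which has a single imaginary frequency of 317i cm-1. I take the carbon-carbon contact now. The optimised structure has a C9-C2 distance of 2.67 Å at the transition state. The forecast of 2.35 Å for C9-C2 came out 0.32 Å too short. The carbon-oxygen contact is my next question. There the optimised structure has a C4-O6 distance of 1.71 Å. The forecast of 1.80 Å for C4-O6 came out 0.09 Å too long, which counts as a hit. For scale, I look at the closed ring, with a C9-C2 distance of 1.56 Å at the product end of the path and a C4-O6 distance of 1.37 Å. What moves in the imaginary mode? Of the stretching of the two forming bonds in the imaginary mode, C4-O6 makes up 93%.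

Distances alone leave me short of a measure of progress. Bond orders are Wiberg bond orders in the IAO basis and charges are IAO charges, at B3LYP-D3(BJ)/def2-SVP. The saddle point has a bond order of 0.14 for C9-C2 at the transition state and a bond order of 0.50 for C4-O6. The two old bonds stand at a bond order of 1.41 for C9-C4 and a bond order of 1.46 for C2-O6. I go bond by bond. C9-C2 has covered 15% of the way to its product bond order, and C4-O6 has covered 48% of the way to its product bond order. I want one figure for the pair, and here it is: the two forming bonds have made 31% of their change in bond order on average. The blind forecast that the transition state would be central does not hold: this is an early transition state.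

Charge is my next question. Partner B has given up 0.07 e of charge at the transition state, and partner A has taken up 0.07 e of charge at the transition state. How do the orbitals of the two partners line up? The gap from the HOMO of partner A to the LUMO of partner B at B3LYP-D3(BJ)/def2-SVP, 4.1 eV, is smaller than the gap from the HOMO of partner B to the LUMO of partner A at B3LYP-D3(BJ)/def2-SVP, 6.0 eV.

I move on to energies. What follows is electronic energy at M06-2X/def2-TZVP on geometries from B3LYP-D3(BJ)/def2-SVP in the gas phase wherever nothing else is named, with each barrier counted from the separated molecules. What does it cost to bend the partners? The electronic distortion energy of partner B at B3LYP-D3(BJ)/def2-SVP in the gas phase, 3.4 kcal/mol, is smaller than that of partner A, 20.8 kcal/mol. Against that stands an electronic interaction energy of -11.6 kcal/mol between the two distorted partners at the transition state at B3LYP-D3(BJ)/def2-SVP in the gas phase. The 20.8 kcal/mol of electronic energy to distort partner A, the 3.4 kcal/mol of electronic energy to distort partner B and the electronic interaction energy of -11.6 kcal/mol between them add up to the barrier of 12.6 kcal/mol in electronic energy above the separated molecules at B3LYP-D3(BJ)/def2-SVP in the gas phase. One number remains, the climb itself. The calculation gives a 20.3 kcal/mol barrier in electronic energy above the separated molecules at M06-2X/def2-TZVP//B3LYP-D3(BJ)/def2-SVP in the gas phase. The blind forecast of 28.0 kcal/mol for the barrier in electronic energy above the separated molecules at M06-2X/def2-TZVP//B3LYP-D3(BJ)/def2-SVP in the gas phase came out 7.7 kcal/mol too high.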